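A: On seeing `C/[C:6]([CH:1]=O)=[C:3](\C)[O:8]N`, the forecaster thought of a four-centre fragmentation in a single motion. As drawn, the formyl carbon C1 sits on C6, and the oxygen O8, which carries the amino group, sits on C3. The products are `CC#CC` and `NOC=O`.

B: Then which bonds must change?

A: C1-O8 forms. C6-C1 breaks, and C3-O8 breaks. The reacting atoms O8, C3, C6 and C1 close a ring of four atoms at the transition state.

B: How did the forecaster get from there to a barrier?

A: The forecaster reasoned that a four-centre transfer with poor overlap should be intrinsically costly. It reasoned that cleaving a carbon-carbon bond to an acyl carbon would add to that cost. The forecaster mistakenly thought the lone pairs on O8 would soften the bond from C6 to the formyl carbon, a bond that their conjugation in fact strengthens in the reactant, and it expected that the same oxygen would act as the nucleophile capturing C1. The carbonyl oxygen was expected to stabilise the partly bonded acyl carbon. The forecaster concluded that the barrier should still lie above those of six-centre pericyclic steps.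

B: And the geometry?

A: The forecaster pictured the acyl carbon about midway between its old and new partners. The forming bond to oxygen was expected to be somewhat longer than in the final ester, and the breaking carbon-carbon bond was expected to be stretched. The forecaster judged that the transition state would be central.

B: Start with the migrating carbon, then. Where is it at the saddle point?

A: The optimised structure has a C1-O8 distance of 1.57 Å at the transition state, against a C1-O8 distance of 1.36 Å at the product end of the path. On this new bond, the blind forecast of 1.85 Å for C1-O8 at the transition state came out 0.28 Å too long.

B: And the bond that C1 is leaving?

A: It starts from a C6-C1 distance of 1.47 Å at the reactant end of the path, and the saddle point shows a C6-C1 distance of 1.74 Å at the transition state. The forecast of 2.05 Å for C6-C1 came out 0.31 Å too long.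

B: What about the third bond?

A: The calculation finds a C3-O8 distance of 1.37 Å at the reactant end of the path and a C3-O8 distance of 2.03 Å at the transition state.

B: How far have the bonds come in bond order?

A: A word on terms: by bond order is meant the Wiberg bond order in the IAO basis, by charge the IAO charge, at B3LYP-D3(BJ)/def2-SVP. In these terms, C3-O8 has covered 75% of the way to its product bond order at the transition state, and C6-C1 has covered 45% of the way to its product bond order. For the new bond, C1-O8 has covered 62% of the way to its product bond order. Over the set, the three forming and breaking bonds have made 61% of their change in bond order on average.

B: Where does that put the saddle point on the path?

A: As to its position, the blind forecast that the transition state would be central does not hold: the transition state is late.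

B: Now the energy. What is the convention?

A: For the energies, what follows is electronic energy at M06-2X/def2-TZVP on geometries from B3LYP-D3(BJ)/def2-SVP in the gas phase wherever nothing else is named, with each barrier counted from the minimum at the reactant end of the path. The reaction itself comes with a reaction energy of 21.6 kcal/mol in electronic energy between the minima at the two ends of the path at M06-2X/def2-TZVP//B3LYP-D3(BJ)/def2-SVP in the gas phase.

B: And the climb?

A: The computed path has a barrier in electronic energy above the minimum at the reactant end of the path at M06-2X/def2-TZVP//B3LYP-D3(BJ)/def2-SVP in the gas phase that comes to 75.0 kcal/mol. Regarding that height, the blind forecast of 48.0 kcal/mol for the barrier in electronic energy above the minimum at the reactant end of the path at M06-2X/def2-TZVP//B3LYP-D3(BJ)/def2-SVP in the gas phase came out 27.0 kcal/mol too low.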